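What sits on the reacting atoms in `C=C[C:6]#[N+:8][O-:3].C/[CH:4]=[N:7]/c1ccc(Cl)cc1>>C=C[C:6]1=[N:8][O:3][C@H:4](C)[N:7]1c1ccc(Cl)cc1`? On the left, `C=C[C:6]#[N+:8][O-:3]` has C6 carrying a vinyl group and triply bonded to N8. N8 bears a formal positive charge and is joined to O3, which bears a formal negative charge. In `C/[CH:4]=[N:7]/c1ccc(Cl)cc1`, C4 carries a methyl group and a hydrogen and is doubly bonded to N7, and N7 carries a para-chlorophenyl group.

As drawn, from left to right, this step is a 1,3-dipolar cycloaddition of a nitrile oxide to an imine.

What stands on the right? The two molecules have become one, `C=C[C:6]1=[N:8][O:3][C@H:4](C)[N:7]1c1ccc(Cl)cc1`, built on a five-membered ring that runs C6, N8, O3, C4, N7 and back to C6. The ring holds two carbons, two nitrogens and one oxygen.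

Which bonds are new, and which are gone? Two bonds form, C6-N7 and O3-C4, and no bond breaks.

What happens to the multiple bonds of the two partners? C6-N8, triple on the left, is drawn as a double bond in the ring. N7-C4 drops to a single bond. The formal charges on N8 and O3 are absent from the product as drawn.

What does each reacting atom carry on the product side? N7 is bonded to C4, to C6 and to the para-chlorophenyl group. C6 is bonded to N7, to N8 and to the vinyl group. C4 bears four different groups, namely hydrogen, methyl, O3 and N7, and the drawing gives this stereocentre one configuration.

Reaction energies are differences between the separate, relaxed molecules of the two sides; both levels are run on one set of geometries, from B3LYP-D3(BJ)/def2-SVP; the energies are electronic, in the gas phase.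

This step's reaction energy is -41.1 kcal/mol at M06-2X/def2-TZVP and -44.2 kcal/mol at ωB97M-V/def2-TZVP; the shift is -3.1 kcal/mol.

Over 74 counted steps of this class, the median shift is -2.8 kcal/mol and eight of ten fall between -3.5 kcal/mol and -1.8 kcal/mol; this step, one of those counted, lies inside that span.

For a further step in this class, take 2.8 kcal/mol off its reaction energy at M06-2X/def2-TZVP to estimate the one at ωB97M-V/def2-TZVP, with a margin of 1.0 kcal/mol (how far the span above reaches from its median); the margin is on the shift between the two levels alone, not on how accurate either level is.

For this step the rule yields -41.1 kcal/mol less 2.8 kcal/mol, that is -43.9 kcal/mol; the value computed at ωB97M-V/def2-TZVP is -44.2 kcal/mol; the difference, 0.3 kcal/mol, is inside the margin.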